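Read as drawn, `[BH3-:8][NH3+:4].c1ccc(/[CH:2]=[N:1]/c2ccoc2)cc1>>[BH2:8][NH2:4].c1ccc([CH2:2][NH:1]c2ccoc2)cc1` places a phenyl ring on C2 and a furan ring on N1, while B8 and N4 each carry three hydrogens. As drawn, from left to right, this step is a transfer of two hydrogens from an amine borane to an imine.

The amine borane `[BH3-:8][NH3+:4]` has a core of two heavy atoms joined by B8-N4. B8 bears H8, two further hydrogens and a formal negative charge. N4 bears H4, two further hydrogens and a formal positive charge. The imine `[CH:2](=[N:1]\c1ccoc1)/c1ccccc1` carries no formal charges, and its C2-N1 is the one double bond outside its two rings. C2 bears one hydrogen and the six-membered phenyl ring. N1 bears no hydrogen; it is bonded directly to a carbon of the five-membered furan ring, and that carbon is not adjacent to the ring oxygen. Neither ring contains a reacting atom.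

The hydrogen H8 starts on boron and ends on carbon: B8-H8 breaks, and H8-C2 forms as a new bond. The hydrogen H4 starts on one nitrogen and ends on the other: H4-N4 breaks, and H4-N1 forms as a new bond. C2-N1 drops to a single bond. B8-N4 is drawn with a single line on both sides of the arrow.

In the amine `c1ccc([CH2:2][NH:1]c2ccoc2)cc1`, C2 now bears two hydrogens and N1 bears one. In `[BH2:8][NH2:4]`, B8 and N4 each bear two hydrogens, and the formal charges of the amine borane are gone.

Both barriers count from the separated molecules, at B3LYP-D3(BJ)/def2-SVP in the gas phase, with geometries and harmonic frequencies of that level; in this class two molecules meet at the saddle point. The energy that vibrations keep at absolute zero, the zero-point energy, differs between starting point and saddle point: that difference is added. In electronic energy 5.5 kcal/mol, with zero-point energy 3.8 kcal/mol: this reaction's correction comes to -1.7 kcal/mol. Four in five of 49 counted reactions of the class show a correction from -1.9 kcal/mol to -0.8 kcal/mol, median -1.3 kcal/mol. Among these reactions a correction of -1.3 kcal/mol brought the electronic barrier to the one with zero-point energy, within a margin of 0.6 kcal/mol, in at least four cases in five. 5.5 kcal/mol less 1.3 kcal/mol leaves 4.2 kcal/mol; computed: 3.8 kcal/mol; the gap, 0.4 kcal/mol, lies inside the margin.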